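A: The structures first: `c1(/[NH+:8]=[C:3](/c2ccc(cc2)F)C)o[nH]c(c1C1CCCCC1)=O.[cH:6]1[c:4](C)[nH:2]cc1.c1ccc(cc1)OP(Oc1ccccc1)([O-])=O>>c1cc([C@@:3](C)([NH:8]c2o[nH]c(c2C2CCCCC2)=O)[C@H:6]2C=C[NH+:2]=[C:4]2C)ccc1F.c1c(cccc1)OP(Oc1ccccc1)([O-])=O`. On sight, the forecaster thought that C6 of the pyrrole would attack the electrophilic carbon C3 of the substrate.

B: What class of step is this?

A: In kind, the step is an addition of an indole or pyrrole to an iminium ion, with a phosphate beside both.

B: What should help that attack, and what should oppose it?

A: The forecaster reasoned that the positive charge and the isoxazolone on nitrogen would activate C3. It argued that the methyl and para-fluorophenyl groups on C3 would work against this, and that the aryl group would stabilise the iminium. It thought that the pyrrole would be a strong carbon nucleophile, but that attack at this ring position would be less favourable than attack next to nitrogen.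

B: And the phosphate?

A: The forecaster pictured the diphenyl phosphate tightly bound to the nitrogen-hydrogen of the iminium, and it reasoned that this would damp C3. It argued that the positive charge would have to move onto the pyrrole ring and away from the anion, and that this separation would be costly.

B: What shape of transition state should come of that, and what sets its height?

A: The forecaster expected a fairly late transition state, with a forming C3-C6 bond length to match. It assumed that little entropy would be lost at the transition state, so the barrier should be mainly electronic cost.

B: How high is the barrier in the calculation?

A: Gas-phase free energy (Grimme's treatment of low modes, at 298 K and 1 atm) is meant, counted from the minimum on the reactant side, where nothing else is named; at the reactant end the molecules form a single complex. A neural network potential named OrbMol v2 supplied both geometries and energies. The computation yields a 12.8 kcal/mol barrier. The blind forecast of 16.0 kcal/mol for the barrier lay 3.2 kcal/mol too high. The barrier is that of a single initial conformer.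

B: And the energy of the product side?

A: Next comes a 6.3 kcal/mol reaction energy between the two end minima, the products lying together as an ion pair.

B: How far have the bonds changed at the saddle point?

A: The Wiberg bond orders come from GFN2-xTB. Around C3 the optimised structure shows a C3-C6 bond order of 0.35 in the transition state and a C3-N8 bond order of 1.28. The ring bonds show a C6-C4 bond order of 1.24 and a C4-N2 bond order of 1.41.

B: And the length of the new bond?

A: The optimised structures have C3-C6 of length 1.60 Å at the path's product end and C3-C6 measuring 2.13 Å at the saddle. The guess of 2.05 Å for C3-C6 ended up 0.08 Å too short. The potential aims to copy ωB97M-V/def2-TZVPD. One shift fitted to DFT on steps of this kind raised the energy of the saddle point by four tenths of a kcal/mol.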